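`COc1cccc([C:3]#[N+:5][N-:9][C:6](OC)=[O:8])c1`

Let us begin with what hangs on the reacting atoms, colleagues. On the left of the board, C3 carries a benzene ring with a methoxy group meta to it, and C3 is triply bonded to N5. N5 bears the formal positive charge and is joined to N9, which bears the formal negative charge. N9 is joined to C6, and C6 carries a second methoxy group and the carbonyl oxygen O8. Written out in full, the step we have in front of us is `COc1cccc([C:3]#[N+:5][N-:9][C:6](OC)=[O:8])c1>>COc1cccc(-[c:3]2[o:8][c:6](OC)[n:9][n:5]2)c1`.

As drawn, from left to right, this step is a ring closure of an N-acyl nitrile imine to a 1,3,4-oxadiazole. The ring closes through the carbonyl oxygen of the alkoxycarbonyl group on nitrogen, not through that group's alkoxy oxygen.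

Now we read the right side of the drawing. The product holds a five-membered ring made of two carbons, two nitrogens and one oxygen. Going round that ring we meet C3, O8, C6, N9 and N5, and the benzene ring and the methoxy group stay on the same two carbons. As drawn, C3-O8 forms. On the left, N9-C6 is a single bond and C6-O8 a double bond. In the drawing on the right, N9-C6 gains double-bond character, C6-O8 drops to a single bond and C3-N5 drops from a triple to a double bond.

Before we walk along the path, we fix our terms. For the energies, unless something else is named, an energy here is an electronic energy at B3LYP-D3(BJ)/def2-SVP in the gas phase, and a barrier is counted from the minimum at the reactant end of the path. For the bonds, by bond order is meant the Wiberg bond order in the IAO basis.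

The two atoms to watch are C3 and O8. At 25% of the stretch of the path in which the bonds change the electronic energy at B3LYP-D3(BJ)/def2-SVP in the gas phase is 8.7 kcal/mol above the minimum at the reactant end of the path, with C3-O8 at 2.31 Å (bond order 0.18).

Where does the transition state lie? The transition state lies at 33% of the stretch of the path in which the bonds change.

How high is the barrier at that saddle point? The calculation gives a barrier in electronic energy above the minimum at the reactant end of the path at B3LYP-D3(BJ)/def2-SVP in the gas phase that comes to 8.9 kcal/mol. Right beside it stands a barrier in electronic energy above the minimum at the reactant end of the path at ωB97M-V/def2-TZVP//B3LYP-D3(BJ)/def2-SVP in the gas phase that comes to 7.1 kcal/mol.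

How far has the bond change come at the transition state? Judged by how far the bond change has come at the transition state, 20% (under 40% early, over 60% late), the transition state is early; the per cent of the stretch says where it lies on the way, which is another measure. The path has a single stage.

Our eyes stay on the new bond between C3 and O8. At what point on the stretch is it half changed? C3-O8 is half changed at 61% of the stretch of the path in which the bonds change.

Again we look at C3 and O8. At 100% of the stretch of the path in which the bonds change the electronic energy at B3LYP-D3(BJ)/def2-SVP in the gas phase is 16.5 kcal/mol below the minimum at the reactant end of the path, with C3-O8 at 1.45 Å (bond order 0.98). The point at 100% of that stretch is not the path's end: its energy stands 7.0 kcal/mol above the minimum at the product end of the path. The step carries a reaction energy in electronic energy between the minima at the two ends of the path at B3LYP-D3(BJ)/def2-SVP in the gas phase that comes to -23.5 kcal/mol. On the same geometries the more reliable ωB97M-V/def2-TZVP gives this step a reaction energy of -32.3 kcal/mol.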